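Bonds first, for this step: `[Cu:3]<-1(<-[CH2:5]=[CH:2]1Cc1cc(ccc1OC)/C=C/C(=O)/C=C/c1cc(F)ccc1Br)(<-[P:1](C(C)(C)C)(C)C(C)(C)C)[B:4]1OCCO1>>[Cu:3](<-[P:1](C)(C(C)(C)C)C(C)(C)C)[C@H:2](Cc1cc(ccc1OC)/C=C/C(/C=C/c1cc(F)ccc1Br)=O)[CH2:5][B:4]1OCCO1`

In the drawing C5-B4 forms while Cu3-B4 and Cu3-C5 break. The step is an insertion of an alkene into a copper-boron bond that leaves copper on the inner carbon. At the start Cu3 bears di-tert-butylmethylphosphine and a boryl group. The terminal alkene sits side-on on Cu3, and the boron belongs to a dioxaborolane ring. C2 carries a methylene linked to a methoxy-bearing aryl ring, which also holds a dienone chain ending in a bromofluorophenyl group. This is one step of the cycle, from a complex taken as already formed. The drawing fixed the direction of addition, the calculation did not choose it, and the direction that puts Cu3 on C5 is not covered here, and no other reactive group of the molecule was examined. Both geometries and energies were taken from the neural network potential OrbMol v2; OrbMol v2 was fitted to ωB97M-V/def2-TZVPD, and a small network taught at this level on like steps corrected both geometries and energies. The complex was computed as a singlet throughout.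

The forecaster saw the structures, the type of step, the method and a remark on the start, but no number. The forecaster judged the boryl group a strong donor whose boron kept an empty p orbital, and it reasoned that B4 could accept electron density from C5 while Cu3 slid onto C2, in an early, fairly easy four-centre migration. It judged the alkene a simple terminal one without aryl stabilisation, a rather weak acceptor, and it placed the barrier slightly above that of an activated alkene. It expected the dienone and the aryl rings, far from the reaction centre, to matter little beyond small dispersion contacts. It reasoned that the strongly donating phosphine kept the boryl nucleophilic, while its tert-butyl groups pressed on C2 as copper bound there, at a little energetic cost. It counted the barrier from the bound alkene well, the start being a true complex. It expected strong exothermicity, as a strong carbon-boron sigma bond and a copper-carbon bond replaced a weak copper-boron bond and the alkene pi bond, and as a linear alkyl copper relieved crowding, though it judged that the secondary alkyl trimmed this slightly. With an early saddle point, it expected Cu3-B4 to stretch only modestly.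

Now the calculation. Counting starts at the first minimum, with gas-phase electronic energy. The step climbs a 14.4 kcal/mol barrier. The barrier comes from a single starting conformer. The guess for the barrier, 11.0 kcal/mol, was 3.4 kcal/mol too low. The step ends 18.2 kcal/mol below its start, and undoing it takes 32.6 kcal/mol for the reverse step. The forecast of -22.0 kcal/mol for the end minus the start proved 3.8 kcal/mol too low.

On to the lengths. Cu3-B4 moves from 2.05 Å at the outset to 2.10 Å at the top. On Cu3-B4 at the transition state the forecaster named 2.13 Å, which is 0.03 Å too long. At the top Cu3-C5 comes to 2.03 Å; it is 2.19 Å at the outset and 2.96 Å at the finish. At the outset Cu3-C2 is 2.30 Å, at the top 2.01 Å, at the finish 1.97 Å. C2-C5 is 1.35 Å at the outset, 1.49 Å at the top and 1.56 Å at the finish. At the top Cu3-P1 is 2.19 Å; it is 2.30 Å at the outset and 2.22 Å at the finish. At the finish C5-B4 reads 1.55 Å. The saddle-point length of C5-B4 is left out, as the method fixes it less well.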